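The bonds to be made and broken can be read from the labels of `C[N-:9][N+:4]#[C:8]C(F)(F)F.C[C:1]([N+](=O)[O-])=[CH2:5]>>C[N:9]1[N:4]=[C:8](C(F)(F)F)[CH2:5][C@@:1]1(C)[N+](=O)[O-]`. The step drawn here, read from left to right, is a 1,3-dipolar cycloaddition of a nitrile imine to an alkene. Two bonds form, C8-C5 and N9-C1, and none breaks. Each new bond joins one end of the three-atom chain N9, N4, C8 to one of the two alkene carbons: C8 bonds to C5, and N9 bonds to C1. C8-N4, a triple bond in the nitrile imine, drops to a double bond. C5-C1, the double bond of the alkene, drops to a single bond.

The nitrile imine carries a methyl group on N9 and a trifluoromethyl group on C8, while N4, between them, bears no substituent. As drawn, N9 holds the formal negative charge and N4 the formal positive one. The alkene has two different ends: C1 bears a methyl group and a nitro group, and C5 is a methylene end with two hydrogens. The labels fix the pairing drawn here, with the carbon end of the chain on the methylene end and the nitrogen end on the carbon that holds the nitro group.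

The product has a new five-membered ring of N9, N4, C8, C5 and C1, and neither N9 nor N4 carries a formal charge. C1 now bears four different groups, namely the methyl group, the nitro group, N9 and C5, and is drawn with one configuration.

Both barriers are electronic energies in the gas phase, counted from the complex of the two partners, on geometries from B3LYP-D3(BJ)/def2-SVP. Counted from the separated molecules this step's barrier at B3LYP-D3(BJ)/def2-SVP is negative, -4.9 kcal/mol: the two first bind to a complex 9.3 kcal/mol below them, and the saddle point still lies below where they started; so the barriers here count from that complex. One caution: in a basis of this size each partner borrows the other's basis functions once the two are close, which lowers the complex and the transition state by a few kcal/mol against the separated molecules (basis-set superposition). +3.3 kcal/mol: by so much this step's barrier moves from B3LYP-D3(BJ)/def2-SVP, 4.4 kcal/mol, to ωB97M-V/def2-TZVP, 7.7 kcal/mol. In its class, 285 steps computed alike, the same change comes to +1.8 kcal/mol in the median and to between +0.5 kcal/mol and +3.1 kcal/mol in eight of ten: this step lies over the upper end of that span. Add the class's median to a barrier at B3LYP-D3(BJ)/def2-SVP: in eight of ten or more of these steps the sum lay within 1.3 kcal/mol of the barrier at ωB97M-V/def2-TZVP; on a next step of the class allow for as much. For this step the sum is 6.2 kcal/mol and the barrier at ωB97M-V/def2-TZVP 7.7 kcal/mol: 1.5 kcal/mol apart, outside the allowance; with nothing added the two barriers lie 3.3 kcal/mol apart; this step is one of the 285 steps counted.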